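The bonds to be made and broken stand in `[H]/N=[C:2](/[N:3]=[CH:9]/N)[C:8](C)=N>>[H]/N=[C-:2]/[N:3]=[C:9]=[NH2+].[H]/N=[CH:8]/C`: C8-H9 forms, C2-C8 breaks and C9-H9 breaks. A carbon-hydrogen bond forms, a carbon-carbon bond breaks, a carbon-hydrogen bond breaks and a carbon-nitrogen single bond becomes a double bond: this pattern the step shares with the other members of its class, steps that start from one molecule, all from two public data sets, all recomputed at one level. The class takes in which changing bonds share an atom and leaves out all else in a structure; in size the members go up to 10 non-hydrogen atoms.

What does the starting molecule hold? It is one open chain, uncharged as drawn. C2 carries an imine nitrogen through a double bond and has single bonds to N3 and C8. N3 is double-bonded to C9. C9 bears an amino group and H9. C8 bears a methyl group and a second imine nitrogen.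

Where does H9 go? C9-H9 breaks and C8-H9 forms, which hands H9 from C9 to C8. C2-C8 breaks in the same step, and the one chain becomes two molecules. At the saddle point the reacting atoms C2, N3, C9, H9 and C8 form a ring of five atoms.

What is new in the two products? One holds C8, which now bears the former H9 beside its methyl group and its imine nitrogen, and it carries no charge. The other holds C2, which has lost C8 and bears a formal negative charge. In it C9 has lost H9, and the former amino nitrogen is double-bonded to C9 and bears a formal positive charge.

In this class one molecule passes through the saddle point; level, geometries and harmonic frequencies: B3LYP-D3(BJ)/def2-SVP, gas phase; both barriers count from the minimum at the reactant end of the path. At absolute zero the vibrations still hold energy, the zero-point energy; its change up to the saddle point corrects the electronic barrier. This step's barrier: 65.1 kcal/mol in electronic energy, 60.6 kcal/mol with zero-point energy; the correction is -4.5 kcal/mol. 69 steps of the class are counted: their median correction is -5.8 kcal/mol, and four of five run from -6.5 kcal/mol to -4.4 kcal/mol; this step's correction lies inside that range. For a further step of the class: its electronic barrier less 5.8 kcal/mol, margin 1.4 kcal/mol: enough in at least four of five counted steps. 65.1 kcal/mol less 5.8 kcal/mol leaves 59.3 kcal/mol; computed: 60.6 kcal/mol; the gap, 1.3 kcal/mol, lies inside the margin. On the same geometries the more reliable ωB97M-V/def2-TZVP gives this step an electronic barrier of 72.9 kcal/mol.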